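Which bonds have to be made and broken in `C[C:8]#[N+:2][N-:6]/[C:5](C)=[N:3]/C(F)(F)F>>C[c:8]1[n:2][n:6][c:5](C)[n:3]1C(F)(F)F`? C8-N3 is the one bond that has to be made, and none has to be broken.

As drawn, from left to right, this step is a ring closure of an N-imidoyl nitrile imine to a 4H-1,2,4-triazole.

What does the reactant hold at its reacting atoms? They form an open chain that runs C8, N2, N6, C5, N3. C8 carries a methyl group and is triply bonded to N2. N2 bears a formal positive charge and its neighbour N6 a formal negative charge. N6 is singly bonded to C5, which carries the second methyl group and is doubly bonded to N3. N3 carries the trifluoromethyl group.

Which atoms are joined? C8 and N3 are the two ends of the chain, so the new bond links one end to the other.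

What becomes of the bonds already in the chain? C8-N2 drops from a triple to a double bond. N6-C5 rises to a double bond. C5-N3 drops to a single bond.

What is new in the product? The molecule `C[c:8]1[n:2][n:6][c:5](C)[n:3]1C(F)(F)F` has a five-membered ring, closed by C8-N3, and it bears no formal charge. N3 now has three bonds to carbon.

In this class one molecule passes through the saddle point; its barriers here are measured from the reactant at its lowest located minimum, at B3LYP-D3(BJ)/def2-SVP, on that level's own geometries and harmonic frequencies, the gas ideal at 1 atm, 298.15 K.

A free energy of activation holds more than the electronic barrier: the changes in zero-point energy and thermal enthalpy, and the entropy change times minus the temperature.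

A correction of +1.0 kcal/mol leads from this step's barrier of 4.9 kcal/mol in electronic energy to 5.9 kcal/mol in free energy.

Counted over 33 of the class's steps, the correction has a median of +0.7 kcal/mol; the middle four fifths reach from +0.4 kcal/mol to +1.2 kcal/mol; the step told here lies inside that range.

A margin of 0.5 kcal/mol around the electronic barrier plus 0.7 kcal/mol took in at least four in five of these steps: keep it for a further step.

Applied here the rule yields 5.6 kcal/mol, the calculation 5.9 kcal/mol; that leaves 0.3 kcal/mol, which is inside the margin.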